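`N#CC[N:1]=[N+:8]=[N-:4].CO[C:7](C)=[CH2:9]>>CO[C@:7]1(C)[N:4]=[N:8][N:1](CC#N)[CH2:9]1`

`N#CC[N:1]=[N+:8]=[N-:4].C[C:7](C)=[CH2:9]>>C[C:7]1(C)[N:4]=[N:8][N:1](CC#N)[CH2:9]1`

Read from left to right, both reactions drawn here are of one class: each is a 1,3-dipolar cycloaddition of an azide to an alkene.

One group separates the two drawings: the methoxy member has a methoxy group on C7 where the methyl member has a methyl group. Everything else is shared. The azide is the same molecule in both reactions, a chain of three nitrogens, N1, N8 and N4, with a cyanomethyl group on N1: a methylene carbon carrying a cyano group. The alkene has its double bond between C7 and C9. C9 is a bare methylene end, and C7 also carries a methyl group that stays the same in both members.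

Two bonds form in each reaction: N1-C9 and N4-C7. The N1-N8 bond drops to a single bond, and the C9-C7 bond drops to a single bond. No bond breaks outright. The group that varies sits directly on C7, an atom that gains a bond.

Each product is a ring of five atoms, running from N1 through N8, N4, C7 and C9 back to N1, with a double bond between N8 and N4. In the methoxy member's product, C7 is a stereocentre bearing the methoxy and methyl groups. In the methyl member's product, C7 bears two methyl groups.

Either member's barrier starts from the separated molecules; two barriers that lie 1.0 kcal/mol or less apart count as too close to call; no structure is optimised anew for either level: the geometries are those of B3LYP-D3(BJ)/def2-SVP; every barrier below is an electronic energy in the gas phase.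

The barriers at B3LYP-D3(BJ)/def2-SVP are 18.5 kcal/mol for the methoxy member and 13.2 kcal/mol for the methyl member; the gap is 5.3 kcal/mol, and the lower barrier is the methyl member's.

At B3LYP-D3(BJ)/def2-TZVP the barrier is 22.2 kcal/mol for the methoxy member and 17.1 kcal/mol for the methyl member; the methyl member's is the lower by 5.1 kcal/mol.

With the change of level the methoxy member's barrier moves by +3.7 kcal/mol and the methyl member's by +3.9 kcal/mol: the gap (the methyl member's barrier less the methoxy member's) goes from -5.3 kcal/mol to -5.1 kcal/mol and so moves by 0.2 kcal/mol.

Across 490 counted pairs of 505 reactions in this class, a barrier's move has a median size of 4.1 kcal/mol, a gap's move one of 0.5 kcal/mol, and eight of ten gaps move by no more than 1.0 kcal/mol; the order that is called at B3LYP-D3(BJ)/def2-SVP, in 278 pairs, stands at B3LYP-D3(BJ)/def2-TZVP in 234, is turned round in none and is too close to call in 44; this pair is among those counted.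

Should a further pair of this class come up, the gap at B3LYP-D3(BJ)/def2-SVP stands for the gap at B3LYP-D3(BJ)/def2-TZVP, give or take 1.0 kcal/mol in eight cases of ten; a barrier by itself moves by 4.1 kcal/mol in the median, at least twice as far as a gap (0.5 kcal/mol); the 1.0 kcal/mol comes from the spread of the gaps' moves and holds nothing of the error of either level.

This pair's gap moves by 0.2 kcal/mol, within the 1.0 kcal/mol that eight of ten keep; and the order stands: the lower barrier is the methyl member's at B3LYP-D3(BJ)/def2-SVP and at B3LYP-D3(BJ)/def2-TZVP.

How often such an estimate holds was counted on some computed cases of the class; for further cases it may hold less often.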